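`C/[N:7]=[CH:9]/[C:4](C1CC1)=[CH:6]\[O:5][SiH:2](C)C`

N7-Si2 has to form and O5-Si2 has to break in the reaction `C/[N:7]=[CH:9]/[C:4](C1CC1)=[CH:6]\[O:5][SiH:2](C)C>>C[N:7](/[CH:9]=[C:4](/C1CC1)[CH:6]=[O:5])[SiH:2](C)C`. As drawn, from left to right, this step is a 1,5-shift of a silyl group from oxygen to nitrogen. The reactant is an open chain of five atoms, N7, C9, C4, C6 and O5, with an imine at one end and a silyl enol ether at the other. N7 carries a methyl group, and O5 is bonded to C6 and Si2. Si2 bears one hydrogen and two methyl groups. C9 and C6 each carry one hydrogen, and C4, the middle atom of the chain, carries a cyclopropyl ring. The product is an aldehyde and an enamine in one molecule, with C6 as the aldehyde carbon and O5 as its oxygen. In this molecule N7 has three neighbours: its methyl group, C9 and Si2. N7-C9 drops to a single bond, and C9-C4 rises to a double bond. C4-C6 drops to a single bond, and C6-O5 rises to a double bond. Neither side bears a formal charge. The geometries come from B3LYP-D3(BJ)/def2-SVP and stay the same at both levels; the energies are electronic, in the gas phase; a reaction energy is the difference between the reactant and the product, each at its lowest located minimum. This step's reaction energy reads 0.1 kcal/mol at B3LYP-D3(BJ)/def2-SVP and 2.8 kcal/mol at B3LYP-D3(BJ)/def2-TZVP: a shift of +2.7 kcal/mol. For this class (38 counted steps), shifts run from +1.1 kcal/mol to +2.2 kcal/mol in eight cases of ten, with a median of +1.5 kcal/mol; this step, not one of those counted, lies over that span. For a further step in this class, add 1.5 kcal/mol to its reaction energy at B3LYP-D3(BJ)/def2-SVP to estimate the one at B3LYP-D3(BJ)/def2-TZVP, usually to within 0.7 kcal/mol, that span's farthest reach from its median; such a margin covers the move from one level to the other and says nothing of the error left at the second. For this step the rule yields 0.1 kcal/mol plus 1.5 kcal/mol, that is 1.6 kcal/mol; the value computed at B3LYP-D3(BJ)/def2-TZVP is 2.8 kcal/mol, a gap of 1.2 kcal/mol, outside the margin; the rule aside, 2.7 kcal/mol separates the value at B3LYP-D3(BJ)/def2-SVP from the value at B3LYP-D3(BJ)/def2-TZVP.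

How often such an estimate holds was counted on some computed cases of the class; for further cases it may hold less often.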